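Let us start with what is drawn. In `C/C=C/[S:3]C` the sulfur S3 carries a methyl group on one side and a propenyl group on the other, its carbon-carbon double bond directly next to sulfur. In `C[C:6](=[O:4])[O:5][OH:7]` the carbon C6 bears a methyl group, the carbonyl oxygen O4 and the oxygen O5, and O5 is joined to O7, which holds H7. On the product side we have `C/C=C/[S@:3](C)=[O:7]` and `C[C:6]([OH:4])=[O:5]`. Reading across, S3-O7 forms, O7-O5 breaks, O7-H7 breaks, and H7-O4 forms.

What would one expect from the structures alone? The forecaster reasoned that the neighbouring double bond should draw some density away from sulfur. It reasoned that sulfur would still be soft and polarizable enough to attack O7 readily. The forecaster thought that the methyl group on C6 would do nothing to speed the oxygen transfer. For the reaction energy, the forecaster argued that a weak oxygen-oxygen bond should be traded for a strong sulfur-oxygen bond, while the hydrogen would merely change oxygens.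

Now we need a convention: energies are given in electronic energy at ωB97M-V/def2-TZVP//B3LYP-D3(BJ)/def2-SVP in the gas phase, unless something else is named, and a barrier is counted from the separated molecules. For this saddle point we then write on the board a barrier in electronic energy above the separated molecules at ωB97M-V/def2-TZVP//B3LYP-D3(BJ)/def2-SVP in the gas phase that comes to 17.2 kcal/mol. The blind forecast of 14.0 kcal/mol for the barrier in electronic energy above the separated molecules at ωB97M-V/def2-TZVP//B3LYP-D3(BJ)/def2-SVP in the gas phase was 3.2 kcal/mol too low. Across the whole step the calculation finds a -42.7 kcal/mol reaction energy in electronic energy between the separate, relaxed molecules of the two sides at ωB97M-V/def2-TZVP//B3LYP-D3(BJ)/def2-SVP in the gas phase. On the energy balance, the blind forecast of -55.0 kcal/mol for the reaction energy in electronic energy between the separate, relaxed molecules of the two sides at ωB97M-V/def2-TZVP//B3LYP-D3(BJ)/def2-SVP in the gas phase was 12.3 kcal/mol too low.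

The same saddle point carries other numbers, so we walk through the kinds of energy. With vibrations at rest included, going from electronic energy to electronic energy with zero-point energy at B3LYP-D3(BJ)/def2-SVP in the gas phase moves the barrier, counted from the separated molecules, by 0.4 kcal/mol, which counts as about the same. One rung on, going from electronic energy to enthalpy at B3LYP-D3(BJ)/def2-SVP in the gas phase moves the barrier, counted from the separated molecules, by 0.2 kcal/mol, which counts as about the same. The free energy of activation is the difference in free energy between the saddle point and the chosen starting point, thermal and entropic terms included. In the plain harmonic treatment we obtain a barrier in free energy (harmonic, 1 atm) above the separated molecules at ωB97M-V/def2-TZVP//B3LYP-D3(BJ)/def2-SVP in the gas phase that comes to 27.3 kcal/mol. With the low modes handled after Grimme and the standard state changed, the board shows a barrier in free energy (low modes after Grimme, 1 M) above the separated molecules at ωB97M-V/def2-TZVP//B3LYP-D3(BJ)/def2-SVP in the gas phase that comes to 27.0 kcal/mol.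

Last, from where do we count? The two partners can first form a complex, and from there the calculation has a barrier in electronic energy above the complex of the two partners at ωB97M-V/def2-TZVP//B3LYP-D3(BJ)/def2-SVP in the gas phase that comes to 22.8 kcal/mol.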